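How much does the barrier of this step depend on the kind of calculation, and what do I allow for on a next step of its class?

Let us start with the drawing. The step as drawn is `C[c:2]1o[cH:1][c:6](N)[c:9]1N>>C[C@@:2]12O[C@@H:1]1[C:6](N)=[C:9]2N`. On the left stands a furan ring: five ring atoms, four of them carbon and one oxygen. C2 carries a methyl group and C1 carries a hydrogen, and these two carbons flank the ring oxygen, one on each side. C6 and C9 each carry an amino group. C6 is bonded to C1, C9 is bonded to C2, and C6 and C9 are bonded to each other. This is a step in which all four ring carbons react. By its class are meant the steps of two public data sets, computed anew, that share its pattern of bonds formed, broken and changed in order between the same elements.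

Now read the change across the arrow. Draw the furan ring with localised double bonds: C2 and C9 share one, C6 and C1 share the other, and C9-C6 is a single bond. C2 and C1 are linked through the oxygen, and no direct bond joins them. One bond forms in this step and none breaks: C2-C1 forms, straight across the ring. Three further bonds change order. C2-C9 drops to a single bond, C6-C1 drops to a single bond, and C9-C6 rises to a double bond. The ring oxygen keeps its bonds to C1 and C2.

The product `C[C@@:2]12O[C@@H:1]1[C:6](N)=[C:9]2N` is bicyclic. C1, C2 and the oxygen now make a three-membered ring, C1, C2, C6 and C9 make a four-membered ring, and the two rings share the new bond C2-C1. C2 and C1 are now saturated carbons at the ring fusion, C2 with its methyl group and C1 with its hydrogen, and C6 and C9 are the two amino-bearing ends of the ring double bond.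

The geometries come from B3LYP-D3(BJ)/def2-SVP; the barriers, electronic energies in the gas phase, count from the minimum at the reactant end of the path. The barrier of this step: 91.6 kcal/mol at M06-2X/def2-TZVP; 90.4 kcal/mol at ωB97M-V/def2-TZVP; the move, -1.2 kcal/mol. Over 59 steps of the class, computed alike, that change has a median of -1.2 kcal/mol; its middle eight tenths run from -2.1 kcal/mol to -0.6 kcal/mol: this step lies inside that span. The barrier at M06-2X/def2-TZVP with the class's median added came within 0.9 kcal/mol of the barrier at ωB97M-V/def2-TZVP in eight of ten or more of these steps: allow for as much on a next step of the class. On this step itself 91.6 kcal/mol with the median added gives 90.4 kcal/mol, 0.0 kcal/mol from the 90.4 kcal/mol at ωB97M-V/def2-TZVP: within that allowance; with nothing added the two barriers lie 1.2 kcal/mol apart; this step is one of the 59 steps counted.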